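In `N#Cc1cccc([C@@H:7]([O:1][CH:4]=[CH2:3])[CH:9]=[CH2:8])c1` the carbon C7 carries three groups besides its hydrogen: the benzene ring with a cyano group in the meta position, the vinyl group C9-C8, and the oxygen O1. O1 in turn is bonded to C4 of a second vinyl group, whose methylene end is C3. Read along the chain, the atoms C3, C4, O1, C7, C9 and C8 stand in a row, with a double bond at each end of it. The product `N#Cc1cccc(/[CH:7]=[CH:9]\[CH2:8][CH2:3][CH:4]=[O:1])c1` has the same atoms joined in another way. C3-C8 forms, and O1-C7 breaks. C4-O1 rises to a double bond, which gives the aldehyde group, and C7-C9 rises to a double bond next to the benzene ring. C3-C4 drops to a single bond, and C9-C8 drops to a single bond. At the saddle point the reacting atoms form a ring of six atoms, and its shape is a chair. The saddle point and the minima on both sides were optimised at B3LYP-D3(BJ)/def2-SVP in the gas phase; each other level enters as a single point on those structures.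

How high is the barrier of this rearrangement, and by how much does the number differ when another level evaluates the same structures? A convention comes before the energies: unless something else is named, an energy here is an electronic energy at B3LYP-D3(BJ)/def2-SVP in the gas phase, and a barrier is counted from the reactant at its lowest located minimum. At the geometry's own level the calculation finds a barrier of 25.5 kcal/mol in electronic energy above the reactant at its lowest located minimum at B3LYP-D3(BJ)/def2-SVP in the gas phase. The same functional and basis set with the dispersion term left out yield a barrier of 28.0 kcal/mol in electronic energy above the reactant at its lowest located minimum at B3LYP/def2-SVP//B3LYP-D3(BJ)/def2-SVP in the gas phase. Next in the list stands a barrier of 28.6 kcal/mol in electronic energy above the reactant at its lowest located minimum at PBE0-D3(BJ)/def2-SVP//B3LYP-D3(BJ)/def2-SVP in the gas phase. Two levels share one functional and differ in basis set; the one gives a barrier of 31.6 kcal/mol in electronic energy above the reactant at its lowest located minimum at M06-2X/6-31G(d)//B3LYP-D3(BJ)/def2-SVP in the gas phase. The other gives a barrier of 32.5 kcal/mol in electronic energy above the reactant at its lowest located minimum at M06-2X/def2-TZVP//B3LYP-D3(BJ)/def2-SVP in the gas phase. The remaining level comes out with a barrier of 31.7 kcal/mol in electronic energy above the reactant at its lowest located minimum at ωB97X-D/def2-TZVP//B3LYP-D3(BJ)/def2-SVP in the gas phase.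

What does the step release? The geometry's own level has a reaction energy of -20.4 kcal/mol in electronic energy between the separate, relaxed molecules of the two sides at B3LYP-D3(BJ)/def2-SVP in the gas phase. The single points include a reaction energy of -18.5 kcal/mol in electronic energy between the separate, relaxed molecules of the two sides at M06-2X/6-31G(d)//B3LYP-D3(BJ)/def2-SVP in the gas phase. With the other basis set the result is a reaction energy of -16.5 kcal/mol in electronic energy between the separate, relaxed molecules of the two sides at M06-2X/def2-TZVP//B3LYP-D3(BJ)/def2-SVP in the gas phase.

The shifts against the geometry's own level are taken in the same order. At B3LYP-D3(BJ)/def2-SVP, in electronic energy, the D3(BJ) dispersion term lowers the barrier, counted from the reactant at its lowest located minimum, by 2.5 kcal/mol. Going from B3LYP-D3(BJ)/def2-SVP to PBE0-D3(BJ)/def2-SVP//B3LYP-D3(BJ)/def2-SVP, in electronic energy in the gas phase, raises the barrier, counted from the reactant at its lowest located minimum, by 3.1 kcal/mol. Going from B3LYP-D3(BJ)/def2-SVP to M06-2X/6-31G(d)//B3LYP-D3(BJ)/def2-SVP, in electronic energy in the gas phase, raises the barrier, counted from the reactant at its lowest located minimum, by 6.1 kcal/mol. Going from B3LYP-D3(BJ)/def2-SVP to M06-2X/def2-TZVP//B3LYP-D3(BJ)/def2-SVP, in electronic energy in the gas phase, raises the barrier, counted from the reactant at its lowest located minimum, by 7.0 kcal/mol. Going from B3LYP-D3(BJ)/def2-SVP to ωB97X-D/def2-TZVP//B3LYP-D3(BJ)/def2-SVP, in electronic energy in the gas phase, raises the barrier, counted from the reactant at its lowest located minimum, by 6.2 kcal/mol.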